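`COC[N:9]=[N+:3]=[N-:1].C[C:7](C(=O)C(F)(F)F)=[CH2:2]>>COC[N:9]1[N:3]=[N:1][CH2:2][C@@:7]1(C)C(=O)C(F)(F)F`

`CC[N:9]=[N+:3]=[N-:1].C[C:7](C(=O)C(F)(F)F)=[CH2:2]>>CC[N:9]1[N:3]=[N:1][CH2:2][C@:7]1(C)C(=O)C(F)(F)F`

Read from left to right, both reactions drawn here are of one class: each is a 1,3-dipolar cycloaddition of an azide to an alkene.

Both reactions share one alkene and one azide function. The alkene carries two substituents on C7, a methyl group and a trifluoroacetyl group, whose carbonyl carbon is bonded to C7 and to a trifluoromethyl group; its other end, C2, is an unsubstituted methylene end. The azide is a chain of three nitrogen atoms: N9 bears the substituent, N3 stands in the middle with a formal positive charge, and N1 is the terminal atom with a formal negative charge. In the methoxymethyl member and in the ethyl member alike, N9-C7 forms and N1-C2 forms. No bond breaks as drawn. N9-N3 drops to a single bond, and C7-C2 drops to a single bond. N3 and N1 are joined by a double bond in the azide as drawn and in the product as drawn. The one group that is changed sits on N9, an atom that gains a bond: a methoxymethyl group in the methoxymethyl member, where the carbon on N9 carries a methoxy group, and an ethyl group in the ethyl member, where that carbon carries a methyl group. Each product is a five-membered ring of N9, N3, N1, C2 and C7, in which C7 is a quaternary carbon bearing N9, C2, the methyl group and the trifluoroacetyl group.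

Either member's barrier starts from the separated molecules; gaps of 1.0 kcal/mol or less are left uncalled; no structure is optimised anew for either level: the geometries are those of B3LYP-D3(BJ)/def2-SVP; the kind of energy and the medium stay the same throughout: electronic energy, in the gas phase. At B3LYP/def2-SVP the calculation gives 19.3 kcal/mol for the methoxymethyl member and 18.2 kcal/mol for the ethyl member: the ethyl member has the lower barrier, by 1.1 kcal/mol. The barriers at B3LYP-D3(BJ)/def2-SVP are 9.9 kcal/mol for the methoxymethyl member and 9.1 kcal/mol for the ethyl member, a gap of 0.8 kcal/mol: too close to call. The change from B3LYP/def2-SVP to B3LYP-D3(BJ)/def2-SVP moves the methoxymethyl member's barrier by -9.4 kcal/mol and the ethyl member's by -9.1 kcal/mol; the ethyl member's barrier less the methoxymethyl member's makes a gap of -1.1 kcal/mol before the change and of -0.8 kcal/mol after, a move of 0.3 kcal/mol. Among 490 counted pairs that 505 reactions of the class form, barriers move by 7.5 kcal/mol in the median, gaps by 0.6 kcal/mol, each taken without its sign; in eight of ten pairs the gap moves by 1.3 kcal/mol at most; among the 267 pairs with a called gap at B3LYP/def2-SVP the order is the same at B3LYP-D3(BJ)/def2-SVP for 218, the other way round for 1 and too close to call for 48; the count takes in this pair too. Should a further pair of this class come up, take the gap at B3LYP/def2-SVP as the estimate of the gap at B3LYP-D3(BJ)/def2-SVP, usually to within 1.3 kcal/mol; a barrier by itself moves by 7.5 kcal/mol in the median, at least twice as far as a gap (0.6 kcal/mol); what is counted is what the change of level does to a pair's gap, not the error of either level. With 0.3 kcal/mol, the move of this pair's gap lies within the allowance of 1.3 kcal/mol; the ethyl member has the lower barrier at B3LYP/def2-SVP; at B3LYP-D3(BJ)/def2-SVP the two are too close to call.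

How often such an estimate holds was counted on some computed cases of the class; for further cases it may hold less often.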